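A: The forecaster's first thought on seeing `C1C=CC[C@@H]([C@H]1C(Nc1cc2c(cc1)N(CCC2)C(=O)OC)=O)[C@@](OC)([NH2+:4]CCC)[O-:1].[O:10]=[c:6]1cccc[nH:5]1>>O=C([C@@H]1[C@@H]([C@](OC)([OH:1])[NH:4]CCC)CC=CC1)Nc1ccc2c(c1)CCCN2C(=O)OC.c1ccc[c:6]([n:5]1)[OH:10]` was that the charge-separated substrate should be very poor in energy in the gas phase.

B: What is drawn as changing?

A: As drawn, the step is a proton relay by way of 2-pyridone that turns a zwitterionic tetrahedral adduct into the neutral form. O1-H5 and H4-O10 form, while N4-H4 and N5-H5 break. O10-C6 becomes a single bond.

B: Which atoms did the forecaster look at?

A: It reasoned that O1 was an extremely strong base beside a strongly acidic ammonium on the same carbon. Neutralising both charges should release a great deal of energy, even after paying for what the forecaster mistook for the less favourable tautomer; in the gas phase the free hydroxypyridine is in fact slightly more stable than the pyridone.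

B: What barrier did that give it?

A: It expected the step to be strongly downhill, with an early and very low barrier. It judged the well of the reactants to be shallow.

B: And the two proton transfers?

A: The forecaster assumed that they were concerted but asynchronous. It reasoned that O1 was the most demanding partner and would pull H5 first. N5-H5 should therefore be substantially stretched at the saddle point.

B: And the other transfer?

A: O10 should become more basic once N5 began to lose its proton, and it should then draw on H4. That transfer was expected to come later. N4-H4 should be only moderately stretched at the transition state. The forecaster thought that the ammonium proton would be activated by its contact with O10 but not yet handed over.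

B: What do the numbers rest on?

A: The neural network potential OrbMol v2 yielded the energies and coordinates. The measure is gas-phase electronic energy, from the minimum at the start of the path; in that minimum the molecules lie together as one complex.

B: Energies, then. What lies between reactants and products?

A: The calculation arrives at a reaction energy of -2.9 kcal/mol between the path's two minima, with the products together as one complex. At this level, and between those minima, the step is less downhill than the forecaster expected.

B: And the climb?

A: The step has a 4.3 kcal/mol barrier. The blind forecast of 3.0 kcal/mol for the barrier ended up 1.3 kcal/mol too low. Only one starting conformer and arrangement of the partners was followed.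

B: Now the bonds at the saddle point. How far have they changed?

A: The bond orders are Wiberg's, from GFN2-xTB. For the two bonds that form, the computation shows an O1-H5 bond order of 0.50 in the transition state and an H4-O10 bond order of 0.21.

B: The two that break?

A: Their figures are an N4-H4 bond order of 0.67 and an N5-H5 bond order of 0.36. The carbon-oxygen bond of the pyridone comes with an O10-C6 bond order of 1.37.

B: As lengths, how do the forming bonds look?

A: O1-H5 at the transition state, 1.15 Å, is shorter than H4-O10, 1.46 Å. The same two bonds show O1-H5 of length 0.99 Å at the product end of the path and H4-O10 at 1.00 Å at the end of the path.

B: Then N5-H5?

A: The optimised structures have N5-H5 measuring 1.05 Å at the path's start and N5-H5 at 1.34 Å at the saddle point. The forecast of 1.25 Å for N5-H5 ended up 0.09 Å too short.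

B: And N4-H4?

A: The calculation puts it at N4-H4 at 1.04 Å at the start of the path and N4-H4 at 1.11 Å at the transition state. The guess of 1.14 Å for N4-H4 ended up 0.03 Å too long. The potential stands in for ωB97M-V with def2-TZVPD. The energy of the saddle point was lowered by three tenths of a kcal/mol, a correction fitted to DFT on like steps. Zero-point energy is not part of the electronic energies, while a hydrogen moves in this step. Not drawn is a hydrogen bond at all three points, from a hydrogen on nitrogen of the substrate to O1.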